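For the fragmentation `C[CH:8]([O:4][CH:6]=[CH2:7])[NH2:5]>>[CH2:6]1[O:4][CH2:7]1.[H]/[N:5]=[CH:8]\C`, what are the barrier and the reaction energy? The convention for the answer is this: unless something else is named, an energy here is an electronic energy at ωB97M-V/def2-TZVP on geometries from B3LYP-D3(BJ)/def2-SVP in the gas phase, and a barrier is counted from the minimum at the reactant end of the path.

The reactant `C[CH:8]([O:4][CH:6]=[CH2:7])[NH2:5]` carries an amino group and a vinyloxy group on the same carbon, C8. The products are a three-membered cyclic ether, `[CH2:6]1[O:4][CH2:7]1`, and an imine, `[H]/[N:5]=[CH:8]\C`. Reading the two sides against each other, H5-N5 breaks and O4-C8 breaks, while C6-H5 forms and C7-O4 forms. The drawn structures also show that C8-N5 rises to a double bond and C7-C6 drops to a single bond. The reacting atoms N5, H5, C6, C7, O4 and C8 form a ring of six atoms at the transition state.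

Do these changes happen in one event or in several? The calculation finds that along the path the bonds change in one stage, and along the path H5-N5 and C6-H5 change together.

How far has each bond come at the saddle point? On the terms used, by bond order is meant the Wiberg bond order in the IAO basis, by charge the IAO charge, at B3LYP-D3(BJ)/def2-SVP. For the hydrogen transfer, H5-N5 has made 76% of its change in bond order at the transition state, and C6-H5 has made 73% of its change in bond order. For the two bonds at oxygen, O4-C8 has made 48% of its change in bond order, and C7-O4 has made 37% of its change in bond order. The optimised saddle point has 1.20 Å for C6-H5 and 2.05 Å for C7-O4 and 1.61 Å for H5-N5 and 1.86 Å for O4-C8.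

Which motion carries the system over the top? The structure shows a single imaginary frequency of 886i cm-1, and H5-N5 makes up 60% of the stretching of the four forming and breaking bonds in the imaginary mode.

How high is the climb, and where does the path end? The computed result is a barrier of 98.1 kcal/mol in electronic energy above the minimum at the reactant end of the path at ωB97M-V/def2-TZVP//B3LYP-D3(BJ)/def2-SVP in the gas phase. For the overall change the same treatment yields a reaction energy of 29.6 kcal/mol in electronic energy between the minima at the two ends of the path at ωB97M-V/def2-TZVP//B3LYP-D3(BJ)/def2-SVP in the gas phase.

Answer: a barrier of 98.1 kcal/mol in electronic energy above the minimum at the reactant end of the path at ωB97M-V/def2-TZVP//B3LYP-D3(BJ)/def2-SVP in the gas phase; a reaction energy of 29.6 kcal/mol in electronic energy between the minima at the two ends of the path at ωB97M-V/def2-TZVP//B3LYP-D3(BJ)/def2-SVP in the gas phase.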